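The bonds to be made and broken stand in the drawn reaction, `O=C/[CH:6]=[CH:4]/C(F)(F)F.FC(F)(F)[C:8](=[O:9])[O:10][OH:2]>>O=C[C@@H:6]1[C@@H:4](C(F)(F)F)[O:2]1.FC(F)(F)[C:8]([OH:9])=[O:10]`: C6-O2, C4-O2 and H2-O9 form, while O2-H2 and O2-O10 break. As drawn, from left to right, this step is an epoxidation of an alkene by a peracid (the Prilezhaev reaction). In the alkene `O=C/[CH:6]=[CH:4]/C(F)(F)F`, C6 carries the carbonyl group and C4 the trifluoromethyl group. Both carbons end up bonded to O2, so a three-membered ring closes in the product `O=C[C@H:6]1[O:2][C@@H:4]1C(F)(F)F`, and C6-C4 drops to a single bond. In the peracid `[O:9]=[C:8]([O:10][OH:2])C(F)(F)F`, O2 is the oxygen that carries H2, and O10 is the oxygen bonded to C8. H2 passes from O2 to O9, the carbonyl oxygen on C8, and the acid `[O:10]=[C:8]([OH:9])C(F)(F)F` remains. In that acid C8-O9 drops to a single bond and O10-C8 rises to a double bond.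

The saddle point of this step has its aldehyde carbonyl group s-trans to the reacting C6-C4 double bond. It and the minima on both sides were optimised at B3LYP-D3(BJ)/def2-SVP in the gas phase, and every other level named here is a single point on those geometries. How high is the barrier at the level of the optimisation, and what is the reaction energy? How far do these two numbers differ from level to level on the same structures?

Barriers are counted from the separated molecules; unless something else is named they are given in electronic energy, in the gas phase, at B3LYP-D3(BJ)/def2-SVP. The calculation opens the series with a barrier in electronic energy above the separated molecules at B3LYP-D3(BJ)/def2-SVP in the gas phase that comes to 14.1 kcal/mol. The step as a whole comes out with a -48.0 kcal/mol reaction energy in electronic energy between the separate, relaxed molecules of the two sides at B3LYP-D3(BJ)/def2-SVP in the gas phase.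

Staying with the basis set of the optimisation, the next single point yields a barrier in electronic energy above the separated molecules at B3LYP/def2-SVP//B3LYP-D3(BJ)/def2-SVP in the gas phase that comes to 18.1 kcal/mol. For the step as a whole it gives a -48.0 kcal/mol reaction energy in electronic energy between the separate, relaxed molecules of the two sides at B3LYP/def2-SVP//B3LYP-D3(BJ)/def2-SVP in the gas phase. In electronic energy in the gas phase, the change from B3LYP-D3(BJ)/def2-SVP to B3LYP/def2-SVP//B3LYP-D3(BJ)/def2-SVP raises the barrier, counted from the separated molecules, by 4.0 kcal/mol.

Two further single points share one functional and differ in basis set, and the first of this pair carries a barrier in electronic energy above the separated molecules at M06-2X/6-31G(d)//B3LYP-D3(BJ)/def2-SVP in the gas phase that comes to 27.1 kcal/mol. Beside it stands a -54.6 kcal/mol reaction energy in electronic energy between the separate, relaxed molecules of the two sides at M06-2X/6-31G(d)//B3LYP-D3(BJ)/def2-SVP in the gas phase. In electronic energy in the gas phase, the change from B3LYP-D3(BJ)/def2-SVP to M06-2X/6-31G(d)//B3LYP-D3(BJ)/def2-SVP raises the barrier, counted from the separated molecules, by 13.0 kcal/mol. The second of the pair carries a barrier in electronic energy above the separated molecules at M06-2X/def2-TZVP//B3LYP-D3(BJ)/def2-SVP in the gas phase that comes to 30.7 kcal/mol. The two sides of the reaction are then separated by a -53.8 kcal/mol reaction energy in electronic energy between the separate, relaxed molecules of the two sides at M06-2X/def2-TZVP//B3LYP-D3(BJ)/def2-SVP in the gas phase. In electronic energy in the gas phase, the change from B3LYP-D3(BJ)/def2-SVP to M06-2X/def2-TZVP//B3LYP-D3(BJ)/def2-SVP raises the barrier, counted from the separated molecules, by 16.7 kcal/mol.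

Keeping that basis set and changing the functional brings a barrier in electronic energy above the separated molecules at ωB97M-V/def2-TZVP//B3LYP-D3(BJ)/def2-SVP in the gas phase that comes to 27.1 kcal/mol. With it comes a -50.2 kcal/mol reaction energy in electronic energy between the separate, relaxed molecules of the two sides at ωB97M-V/def2-TZVP//B3LYP-D3(BJ)/def2-SVP in the gas phase. In electronic energy in the gas phase, the change from B3LYP-D3(BJ)/def2-SVP to ωB97M-V/def2-TZVP//B3LYP-D3(BJ)/def2-SVP raises the barrier, counted from the separated molecules, by 13.1 kcal/mol.

The final single point changes both functional and basis set and returns a barrier in electronic energy above the separated molecules at ωB97X-D/6-311+G(d,p)//B3LYP-D3(BJ)/def2-SVP in the gas phase that comes to 24.1 kcal/mol. The step as a whole then shows a -52.6 kcal/mol reaction energy in electronic energy between the separate, relaxed molecules of the two sides at ωB97X-D/6-311+G(d,p)//B3LYP-D3(BJ)/def2-SVP in the gas phase. In electronic energy in the gas phase, the change from B3LYP-D3(BJ)/def2-SVP to ωB97X-D/6-311+G(d,p)//B3LYP-D3(BJ)/def2-SVP raises the barrier, counted from the separated molecules, by 10.1 kcal/mol.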